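Which bonds have to be made and broken in `Br/[C:5]([CH3:1])=[CH:6]/[CH:4]=[O:3]>>Br[C:5](=[CH2:1])/[CH:6]=[CH:4]\[OH:3]`, and what molecule stands on each side of this step?

As drawn, from left to right, this step is a [1,5] sigmatropic shift of hydrogen from a methyl group, cis to the carbonyl group, to the oxygen of an enone or enal, giving a dienol.

The bond to be made is H1-O3, and the bond to be broken is H1-C1. On the left stands an open-chain enal: O3 and C4 form its carbonyl group, C1 is the carbon of its methyl group, and a bromine atom is attached to C5, drawn trans to C4 across the double bond C5-C6. On the right stands an open-chain dienol, with O3 and H1 forming a hydroxyl group on C4. C1 has become a methylene end. C1-C5 rises to a double bond. C5-C6 drops to a single bond. C6-C4 rises to a double bond, with O3 drawn cis to C5 across it. C4-O3 drops to a single bond.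

Geometries, harmonic frequencies and energies are all computed at B3LYP-D3(BJ)/def2-SVP in the gas phase; throughout this class one molecule becomes another; for both reaction energies the reactant side's energy is taken off the product side's: a difference between the reactant and the product, each at its lowest located minimum. This step has an electronic reaction energy of 8.7 kcal/mol; with zero-point energy it stands at 9.3 kcal/mol: a correction of +0.6 kcal/mol. Every vibration keeps some energy even at absolute zero, its zero-point energy; the number of molecules stays the same, so no free motion is traded for vibration: the correction comes from vibrations that have grown stiffer or softer. Class aside, over 14,077 computed steps in which one molecule becomes another, none larger than 26 non-hydrogen atoms, the median of the corrections is 0.0 kcal/mol and four in five fall between -0.9 kcal/mol and +1.8 kcal/mol; a step of an unknown class can go by its electronic reaction energy alone, give or take 1.8 kcal/mol. For the 153 steps counted in this class alone the correction has a median of +0.8 kcal/mol and spans +0.5 kcal/mol to +1.0 kcal/mol in four cases of five; this step's own correction lies inside that range. To estimate the reaction energy with zero-point energy of a further step of this class, add 0.8 kcal/mol to its electronic reaction energy and allow 0.3 kcal/mol (how far that range reaches from its median); it is the correction's spread that the margin measures: how accurate the reaction energy is at this level is another matter. Here the rule by the count of molecules leaves 8.7 kcal/mol as it stands, and the calculation gives 9.3 kcal/mol: a gap of 0.6 kcal/mol, inside that rule's margin of 1.8 kcal/mol. With the class known, 8.7 kcal/mol plus 0.8 kcal/mol comes to 9.5 kcal/mol, which leaves 0.2 kcal/mol to the computed 9.3 kcal/mol, inside the class's margin of 0.3 kcal/mol; the nearer estimate is the class's.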